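`CC(C)[C:1]#[N+:3][O-:2].C[C:7]#[CH:9]>>CC(C)[c:1]1[n:3][o:2][cH:9][c:7]1C`

`CC(C)[C:1]#[N+:3][O-:2].COC[C:7]#[CH:9]>>COC[c:7]1[c:1](C(C)C)[n:3][o:2][cH:9]1`

Each of the two reactions drawn here, read from left to right, is a 1,3-dipolar cycloaddition of a nitrile oxide to an alkyne.

The single change between the two structures lies on the alkyne: the methyl member carries a methyl group on C7, and the methoxymethyl member carries a methoxymethyl group on that same atom, a methylene joined through an ether oxygen to a methyl group. C7 is itself a reacting atom, one that gains a bond, so the changed group stands directly on the reacting atoms. The nitrile oxide is the same molecule in both members: an isopropyl group on C1, a triple bond from C1 to N3, and a bond from N3 to O2, with the formal positive charge on N3 and the formal negative charge on O2. Each alkyne is terminal, with its triple bond joining C7 to C9, and C9 bears hydrogen. Two bonds form, C1-C7 and O2-C9, and none is drawn as breaking. Each product is an isoxazole, a five-membered ring that runs C1, N3, O2, C9, C7. It has the isopropyl group on C1, hydrogen on C9, and the methyl or methoxymethyl group on C7.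

For either member a barrier is the height above the separated molecules; the numbers compared are electronic energies at B3LYP-D3(BJ)/def2-SVP; no lower barrier is named where the two lie within 1.0 kcal/mol; the geometries come from the gas phase for both media. The barriers in the gas phase are 12.7 kcal/mol for the methyl member and 7.9 kcal/mol for the methoxymethyl member; the methoxymethyl member's is the lower by 4.8 kcal/mol. The methyl member's barrier stands at 14.6 kcal/mol and the methoxymethyl member's at 11.2 kcal/mol in a conductor-like polarizable continuum model of acetonitrile: the two lie 3.4 kcal/mol apart, and the methoxymethyl member has the lower barrier. Set against the gas phase, the conductor-like model of acetonitrile moves the methyl member's barrier by +1.9 kcal/mol and the methoxymethyl member's by +3.3 kcal/mol; the methoxymethyl member's barrier less the methyl member's makes a gap of -4.8 kcal/mol before the change and of -3.4 kcal/mol after, a move of 1.4 kcal/mol. Among 101 counted pairs that 82 reactions of the class form, the same change of medium moves a barrier by 2.0 kcal/mol in the median and a pair's gap by 0.3 kcal/mol, sizes without sign; eight of ten gaps move by 0.9 kcal/mol or less; the order that is called in the gas phase, in 51 pairs, stands in the conductor-like model of acetonitrile in 43, is turned round in none and is too close to call in 8; this pair is one of those counted. For a further pair of this class, take the gap in the gas phase as the estimate of the gap in the conductor-like model of acetonitrile, usually to within 0.9 kcal/mol; a barrier by itself moves by 2.0 kcal/mol in the median, at least twice as far as a gap (0.3 kcal/mol); the 0.9 kcal/mol comes from the spread of the gaps' moves and holds nothing of the error of the continuum model. The gap of this pair moves by 1.4 kcal/mol, which lies beyond the 0.9 kcal/mol of eight in ten; the methoxymethyl member has the lower barrier in the gas phase and in the conductor-like model of acetonitrile alike: the order holds.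

How often such an estimate holds was counted on some computed cases of the class; for further cases it may hold less often.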